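Which bonds have to be made and broken, by atom label, can be read from the drawn reaction: `COC[C:2]1(COC)[N:6]=[N:8][CH2:1][S:3]1>>COC[C-:2](COC)[S+:3]=[CH2:1].[N:6]#[N:8]`.

The step drawn here, read from left to right, is a loss of dinitrogen from a 2,5-dihydro-1,3,4-thiadiazole to a reactive thiocarbonyl ylide, which goes on to a thiirane in the Barton-Kellogg olefination.

Two bonds break, C1-N8 and N6-C2, and no two atoms that were apart in the reactant become bonded. The reactant is `COC[C:2]1(COC)[N:6]=[N:8][CH2:1][S:3]1`, a five-membered ring that runs through C1, S3, C2, N6 and N8. In this ring, N6 and N8 share a double bond, N6 is attached to C2, and N8 is attached to C1. C1 is a methylene carbon lying between N8 and S3. C2 lies between N6 and S3 and carries two methoxymethyl groups. S3 carries no formal charge, and the whole ring is neutral as drawn.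

The product side holds two separate molecules. One is `[N:6]#[N:8]`, which contains only N6 and N8. N8-N6 rises to a triple bond. The other is the open-chain `[CH2:1]=[S+:3][C-:2](COC)COC`, with S3 between C1 and C2. C1-S3 rises to a double bond, making C1 a terminal methylene carbon. S3 bears the formal positive charge. C2, now without N6, bears the formal negative charge.

One set of geometries, optimised at B3LYP-D3(BJ)/def2-SVP, serves both levels; by reaction energy is meant the difference between the separate, relaxed molecules of the two sides; the energies are electronic, in the gas phase.

From B3LYP-D3(BJ)/def2-SVP to B3LYP-D3(BJ)/def2-TZVP this step's reaction energy goes from 9.9 kcal/mol to -0.1 kcal/mol: a shift of -10.0 kcal/mol; the reaction energy's sign turns between the two levels.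

Within the class, over 31 counted steps, the shift has its median at -9.8 kcal/mol; -10.9 kcal/mol to -8.9 kcal/mol holds eight of ten; among those counted, this step lies inside that span.

As to a further step of the class, the estimate of the reaction energy at B3LYP-D3(BJ)/def2-TZVP is the value at B3LYP-D3(BJ)/def2-SVP less 9.8 kcal/mol, allowing 1.1 kcal/mol, as far as that span reaches from the median; such a margin covers the move from one level to the other and says nothing of the error left at the second.

Applied to this step, the rule turns 9.9 kcal/mol into 0.1 kcal/mol (less 9.8 kcal/mol), where B3LYP-D3(BJ)/def2-TZVP gives -0.1 kcal/mol; the two values lie 0.2 kcal/mol apart, inside the margin.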